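`C/[N:6]=[N+:1](\C)[N-:3]c1cccc(Cl)c1.Cl[C:4]#[CH:5]`

The forecaster thought first of the row of three nitrogens and pictured the aryl-bearing N3 as the nucleophilic end of it. The step as drawn is `C/[N:6]=[N+:1](\C)[N-:3]c1cccc(Cl)c1.Cl[C:4]#[CH:5]>>C[N:6]1[N:1](C)[N:3](c2cccc(Cl)c2)[C:4](Cl)=[CH:5]1`. As drawn, from left to right, this step is a 1,3-dipolar cycloaddition of an azimine to an alkyne. Partner A is `C/[N:6]=[N+:1](\C)[N-:3]c1cccc(Cl)c1`, which bears N1, N3 and N6, and partner B is `[CH:5]#[C:4]Cl`, which bears C4 and C5.

The structures can be read atom by atom. In partner A, N1 stands in the middle of the chain, bears a methyl group and carries the formal positive charge. N3 bears the chlorinated aryl ring and carries the formal negative charge. N6 bears the second methyl group and is double-bonded to N1. In partner B, C4 bears the chlorine and C5 bears the hydrogen, and a triple bond joins the two carbons. Two bonds form, N6-C5 and N3-C4. N6-N1 drops to a single bond. The drawn product has a ring of five atoms, three nitrogens and two carbons, and it keeps a double bond between its carbons.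

The forecaster judged C4 to be electron-poor next to C5 because of the inductive pull of chlorine. It reasoned that the nucleophilic N3 should bond to the electrophilic C4 and that this bond should be the shorter of the two at the transition state. It expected N6-C5 to be the longer bond, and it guessed a distance for each.

For the climb, several considerations would pull in different directions. The forecaster assumed that the dipole is poorly stabilized. It reasoned that the aryl group should spread some charge from N3 and dampen its nucleophilicity. It thought that the linear alkyne should offer less favourable overlap, and it expected the chlorine to help slightly by lowering the empty orbital of the alkyne. The forecaster concluded with one figure for the barrier, counted from the complex of the two partners. A last guess concerned the look of the transition state. The forecaster expected a strongly exothermic step and long forming bonds. It concluded that the transition state should be early.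

Now the calculation, beginning with the course of the path. The path runs in one stage. The optimised saddle point has N6-C5 measuring 2.08 Å at the transition state, and the forecast of 2.25 Å for N6-C5 came out 0.17 Å too long. The second new bond appears with N3-C4 measuring 2.24 Å; the forecast of 2.10 Å for N3-C4 came out 0.14 Å too short, which counts as a hit. Side by side, N6-C5 at the transition state, 2.08 Å, is shorter than N3-C4, 2.24 Å. The guess that N3-C4 would be the shorter bond does not hold. The finished ring has N6-C5 measuring 1.40 Å at the product end of the path and N3-C4 measuring 1.44 Å.

The energies come next. For these, energies are given in enthalpy at ωB97M-V/def2-TZVP//B3LYP-D3(BJ)/def2-SVP in the gas phase, unless something else is named, and a barrier is counted from the complex of the two partners. Over the whole step the calculation has a reaction energy in enthalpy between the minima at the two ends of the path at ωB97M-V/def2-TZVP//B3LYP-D3(BJ)/def2-SVP in the gas phase that comes to -55.3 kcal/mol. The climb comes out as an 18.3 kcal/mol barrier in enthalpy above the complex of the two partners at ωB97M-V/def2-TZVP//B3LYP-D3(BJ)/def2-SVP in the gas phase. The blind forecast of 17.0 kcal/mol for the barrier in enthalpy above the complex of the two partners at ωB97M-V/def2-TZVP//B3LYP-D3(BJ)/def2-SVP in the gas phase came out 1.3 kcal/mol too low, which counts as a hit.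

The electronic side of the saddle point remains to be described. One convention comes in here: the charges are IAO charges and the bond orders are of Wiberg's kind, in the IAO basis, at B3LYP-D3(BJ)/def2-SVP. Charge passes between the partners: partner A has given up 0.09 e of charge at the transition state, and partner B has taken up 0.09 e of charge at the transition state. Within the old framework the computed structure shows N6-N1 with a bond order of 1.32 at the transition state, N1-N3 with a bond order of 1.29 and C5-C4 with a bond order of 2.44. The new bonds show N6-C5 with a bond order of 0.36 and N3-C4 with a bond order of 0.28.

How far has the step come at this point? N6-C5 stands at 31% of its change in bond order, and N3-C4 stands at 28% of its change in bond order. N6-C5 and N3-C4 are about equally far along at the transition state, with a synchronicity of 0.95 at the transition state. On average the two forming bonds stand at 29% of their change in bond order at the transition state, and the blind forecast that the transition state would be early holds: the transition state is early.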